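`CC[CH:2]=[N+:5]=[N-:9].CS[CH:4]=[CH2:3]`

An ethyl group sits on the diazo carbon C2 and a methylthio group on the alkene carbon C4 in the reaction `CC[CH:2]=[N+:5]=[N-:9].CS[CH:4]=[CH2:3]>>CC[C@H:2]1[N:5]=[N:9][C@@H:4](SC)[CH2:3]1`. As drawn, from left to right, this step is a 1,3-dipolar cycloaddition of a diazo compound to an alkene. The first molecule, the diazo compound `CC[CH:2]=[N+:5]=[N-:9]`, holds its reacting atoms in a chain: C2, N5 and N9. C2 carries the ethyl group and one hydrogen and is drawn with a double bond to N5. N5 bears a formal positive charge, and the terminal atom N9 bears a formal negative charge. N5 and N9 are joined by a double bond as drawn, and neither nitrogen carries a substituent. The second molecule, methyl vinyl sulfide `[CH2:3]=[CH:4]SC`, has its double bond between C3 and C4. C3 is a methylene end with two hydrogens. C4 carries one hydrogen and the sulfur atom of the methylthio group, and the methyl group stands on that sulfur. Two bonds form, both of them between the two molecules: C2-C3 joins the diazo carbon to the methylene end, and N9-C4 joins the terminal nitrogen to the sulfur-bearing carbon. C2-N5 drops to a single bond, and C3-C4 drops to a single bond. N5-N9 is drawn as a double bond on both sides of the arrow. The product `CC[C@@H:2]1[CH2:3][C@H:4](SC)[N:9]=[N:5]1` is a neutral five-membered ring in which C2 bears the ethyl group and C4 bears the methylthio group, with C3 as the ring methylene between them. C2 and C4 are stereocentres in it, each drawn with a defined configuration. On geometries from B3LYP-D3(BJ)/def2-SVP throughout: electronic energies in the gas phase, with barriers from the separated molecules. At B3LYP-D3(BJ)/def2-SVP this step's barrier is 7.4 kcal/mol, at ωB97M-V/def2-TZVP 12.0 kcal/mol: a move by +4.6 kcal/mol. Its class, 633 steps computed alike, has a median of +4.0 kcal/mol for that change, with eight of ten from +3.2 kcal/mol to +5.8 kcal/mol: this step lies inside that span. Add the class's median to a barrier at B3LYP-D3(BJ)/def2-SVP: in eight of ten or more of these steps the sum lay within 1.8 kcal/mol of the barrier at ωB97M-V/def2-TZVP; on a next step of the class allow for as much. Held against this step: the sum, 11.4 kcal/mol, lies 0.6 kcal/mol from the barrier at ωB97M-V/def2-TZVP, 12.0 kcal/mol: inside the allowance.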